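Which bonds have to be made and broken, atom label by atom label, in `CC[C:6](=[O:4])/[CH:2]=[C:7](/C)[O:5][C:3](=O)c1ncco1>>CC/[C:6]([O:4][C:3](=O)c1ncco1)=[CH:2]/[C:7](C)=[O:5]`?

The step drawn here, read from left to right, is a 1,5-shift of an acyl group between the two oxygens of an enol ester of a 1,3-dicarbonyl compound.

One bond forms and one breaks, and both sit at C3. O4-C3 forms and O5-C3 breaks. C3 is the acyl carbon: it keeps its carbonyl oxygen and its bond to the ring, and its other oxygen changes from O5 to O4.

What sits at the reacting atoms in the reactant? O5 joins C3 to C7, an alkene carbon that also bears a methyl group. C7 is double-bonded to C2, a carbon with one hydrogen, and C2 is joined to C6. C6 is a ketone carbon: it bears an ethyl group and is double-bonded to O4. As drawn, C6 and O5 stand on the same side of the C2-C7 double bond, and the methyl group on C7 stands across from C6.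

What is the acyl group? Beyond its carbonyl oxygen, C3 bears an oxazole, a five-membered ring of three carbons, one nitrogen and one oxygen. The ring is attached through the carbon between its nitrogen and its oxygen, and none of its bonds stands among those that change.

What happens along the chain between the two oxygens? O4, C6, C2, C7 and O5 stay linked in that sequence, and four bond orders change. C6-C2 rises to a double bond, and so does C7-O5. O4-C6 drops to a single bond, and so does C2-C7.

What is new in the product? C7 is now a ketone carbon with O5 as its carbonyl oxygen, and O4 carries the acyl group on C6, which keeps its ethyl group.

B3LYP-D3(BJ)/def2-SVP, gas phase, for energies, geometries and harmonic frequencies alike; in this class one molecule passes through the saddle point, and both barriers count from the reactant at its lowest located minimum. Added here is the change in zero-point energy, the energy that a molecule's vibrations keep even at absolute zero. 14.4 kcal/mol in electronic energy, 13.9 kcal/mol with zero-point energy: a correction of -0.5 kcal/mol. Over 213 counted reactions of the class: a median of -0.5 kcal/mol, -0.9 kcal/mol to -0.3 kcal/mol for four in five. A margin of 0.4 kcal/mol around the electronic barrier less 0.5 kcal/mol took in at least four in five of these reactions: keep it for a further reaction. For this reaction the median correction gives 13.9 kcal/mol, the computed barrier 13.9 kcal/mol: a gap of 0.0 kcal/mol, inside the margin.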